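What are the barrier, the lengths of the two forming bonds and the position of the transition state for this step, and how does a forecast from the structures compare with the calculation?

The forecaster could see the two structures and the bonds that change, and it could see no number from the calculation. The step as drawn is `C[c:4]1[n:6][n:1][cH:8][n:3][n:11]1.CC(C)[C:9](C)=[CH2:2]>>CC(C)[C@@:9]1(C)[C@H:8]2[N:1]=[N:6][C@:4](C)([N:11]=[N:3]2)[CH2:2]1`. As drawn, from left to right, this step is a Diels-Alder reaction of an azine with an alkene. Partner A is `C[c:4]1[n:6][n:1][cH:8][n:3][n:11]1`, which bears N1, N3, C4, N6, C8 and N11, and partner B is `[CH2:2]=[C:9](C)C(C)C`, which bears C2 and C9.

The ring of partner A has six atoms, four of them nitrogen and two of them carbon. C4 bears a methyl group and C8 bears a hydrogen. In partner B the double bond joins C2 and C9; C2 is a methylene end, while C9 bears a methyl group and an isopropyl group. Two bonds form, C4-C2 and C8-C9, so the two alkene carbons come to bridge C4 and C8 of the ring. C2-C9 drops to a single bond. N6-N1 rises to a double bond, and N11-N3 rises to a double bond.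

The forecaster reasoned that partner A would be poor in electrons and that the alkyl groups on partner B should speed the reaction. The forecaster thought that the isopropyl group at C9 would add a cost and that the methyl group at C4 would add a bit more. It reasoned from this balance to one figure for the barrier. It expected the bond to the more substituted C9 to be the longer of the two forming bonds and C4-C2 to be the shorter. The forecaster argued that C8 would electronically favour the terminal C2, so that the forced link to C9 should stretch C8-C9 further. The forecaster expected a clear gap between the two lengths. The forecaster concluded that long forming bonds and little ring distortion would mean an early transition state.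

The first item of the answer is the barrier. What follows is electronic energy at ωB97M-V/def2-TZVP on geometries from B3LYP-D3(BJ)/def2-SVP in the gas phase wherever nothing else is named, with each barrier counted from the separated molecules. On the geometries optimised at B3LYP-D3(BJ)/def2-SVP, the saddle point's and those of the minima on both sides, the barrier in electronic energy above the separated molecules in the gas phase comes to 10.5 kcal/mol at B3LYP-D3(BJ)/def2-SVP, 22.1 kcal/mol at B3LYP/6-31G(d), 7.0 kcal/mol at PBE0-D3(BJ)/def2-SVP, 17.5 kcal/mol at ωB97X-D/def2-TZVP and 15.1 kcal/mol at ωB97M-V/def2-TZVP. The blind forecast of 20.0 kcal/mol for the barrier in electronic energy above the separated molecules at ωB97M-V/def2-TZVP//B3LYP-D3(BJ)/def2-SVP in the gas phase came out 4.9 kcal/mol too high. Across the whole step, the calculation arrives at a reaction energy of -24.6 kcal/mol in electronic energy between the separate, relaxed molecules of the two sides at ωB97M-V/def2-TZVP//B3LYP-D3(BJ)/def2-SVP in the gas phase.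

Next comes the geometry of the saddle point. The optimised structure has C4-C2 measuring 2.07 Å at the transition state. The forecast of 2.15 Å for C4-C2 came out 0.08 Å too long, which counts as a hit. The bond to C9 appears in the same structure with C8-C9 measuring 2.21 Å. The forecast of 2.50 Å for C8-C9 came out 0.29 Å too long. The path then ends with C4-C2 measuring 1.56 Å at the product end of the path and C8-C9 measuring 1.58 Å.

Reaching the saddle-point shape takes 23.7 kcal/mol of electronic energy to distort partner A into its transition-state shape at B3LYP-D3(BJ)/def2-SVP in the gas phase. The other molecule needs 14.0 kcal/mol of electronic energy to distort partner B into its transition-state shape at B3LYP-D3(BJ)/def2-SVP in the gas phase. Against these costs stands an electronic interaction energy of -27.1 kcal/mol between the two distorted partners at the transition state at B3LYP-D3(BJ)/def2-SVP in the gas phase.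

The last item is the position of the transition state. Concerning the course of the path, along the path the bonds change in one stage. The bond orders are of Wiberg's kind, in the IAO basis and the charges are IAO charges, at B3LYP-D3(BJ)/def2-SVP. The saddle point carries C4-C2 with a bond order of 0.43 at the transition state and C8-C9 with a bond order of 0.34. C4-C2 has made 45% of its change in bond order, and C8-C9 has made 37% of its change in bond order. On average the two forming bonds stand at 41% of their change in bond order. The two forming bonds reach a synchronicity of 0.90 at the transition state. On where the saddle point stands, the blind forecast that the transition state would be early does not hold: the saddle point is central.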